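Study notes, one step. The drawn reaction: `CC(=O)N[c:1]1nc[cH:7][n:3][n:9]1.Fc1ccc([C:8]#[CH:4])cc1>>CC(=O)N[c:1]1nc[cH:7][cH:4][c:8]1-c1ccc(F)cc1.[N:3]#[N:9]`. Here partner A is `CC(=O)N[c:1]1nc[cH:7][n:3][n:9]1`, which bears C1, N3, C7 and N9, and partner B is `[CH:4]#[C:8]c1ccc(F)cc1`, which bears C4 and C8.

Start with what sits where. On partner A, the nitrogen of the acetylamino group is attached to C1. One ring neighbour of C1 is N9, which is bonded to N3, and N3 is bonded to C7, which carries a hydrogen. The other ring neighbour of C1 is a nitrogen that stays in the ring. On partner B, C8 carries the fluorophenyl ring and C4 carries the terminal hydrogen of the alkyne. Reading across the arrow, C1-C8 and C7-C4 form, while C1-N9 and N3-C7 break, and N9 and N3 leave as dinitrogen. The new ring holds C1, C8, C4 and C7 in a row, so the acetylamino group and the fluorophenyl ring end up on neighbouring carbons.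

As drawn, from left to right, this step is a Diels-Alder reaction of a triazine or pyridazine with an alkyne in which dinitrogen leaves in the same kinetic step. From the saddle point the path followed at this level leads down to the aromatic ring and dinitrogen and passes the bicyclic adduct's geometry without stopping at a minimum.

Open questions: how do the two new carbon-carbon bonds compare at the saddle point, how much have the two ring bonds given way by then, and where between the ends does that point lie?

The optimised saddle point has lengths of 2.63 Å for C1-C8 and 1.85 Å for C7-C4 and 1.38 Å for C1-N9 and 1.41 Å for N3-C7 at the transition state. For comparison, partner A starts out with C1-N9 measuring 1.35 Å at the reactant end of the path and N3-C7 measuring 1.34 Å. By bond order is meant the Wiberg bond order in the IAO basis, by charge the IAO charge, at B3LYP-D3(BJ)/def2-SVP.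

How far has each new bond come? C7-C4 has made 39% of its change in bond order at the transition state, and C1-C8 has made 12% of its change in bond order. As for the sequence, along the path C1-C8 lags behind C7-C4. And the two ring bonds that have to go? C1-N9 has made 8% of its change in bond order at the transition state, and N3-C7 has made 20% of its change in bond order. Along the path N3-C7 and C1-N9 change together.

Where does this point lie on the path? On average the four forming and breaking bonds stand at 20% of their change in bond order at the transition state, and the saddle point is early. The path runs in two stages through a single transition state, with no minimum between them.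

Does partner B give electrons to partner A, or is it the other way round? Partner B has given up 0.06 e of charge at the transition state, and partner A has taken up 0.06 e of charge at the transition state.

Now the energies. What follows is free energy (harmonic, 1 atm) at ωB97M-V/def2-TZVP on geometries from B3LYP-D3(BJ)/def2-SVP in the gas phase, with each barrier counted from the separated molecules, wherever nothing else is named. For the frontier orbitals, the gap from the HOMO of partner A to the LUMO of partner B at B3LYP-D3(BJ)/def2-SVP, 5.6 eV, is larger than the gap from the HOMO of partner B to the LUMO of partner A at B3LYP-D3(BJ)/def2-SVP, 4.2 eV.

What does it cost to bend each partner into shape? In the calculation, the electronic distortion energy of partner A at B3LYP-D3(BJ)/def2-SVP in the gas phase, 21.0 kcal/mol, is larger than that of partner B, 11.6 kcal/mol. Against that cost stands an electronic interaction energy of -17.1 kcal/mol between the two distorted partners at the transition state at B3LYP-D3(BJ)/def2-SVP in the gas phase.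

How high is the climb? The calculation gives a 38.6 kcal/mol barrier in free energy (harmonic, 1 atm) above the separated molecules at ωB97M-V/def2-TZVP//B3LYP-D3(BJ)/def2-SVP in the gas phase.

And where does the step end? Computed for the two sides, the answer is a reaction energy that comes to -94.0 kcal/mol in free energy (harmonic, 1 atm) between the separate, relaxed molecules of the two sides at ωB97M-V/def2-TZVP//B3LYP-D3(BJ)/def2-SVP in the gas phase.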